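`N#CC[CH:4]=[CH2:8].Clc1ccc([C:1](=[O:5])[O:6][OH:9])cc1`

Which bonds have to be made and broken in this reaction, with C4, C8, O9, O6, H9 and O5 as the atoms to watch: `N#CC[CH:4]=[CH2:8].Clc1ccc([C:1](=[O:5])[O:6][OH:9])cc1>>N#CC[C@H:4]1[CH2:8][O:9]1.Clc1ccc([C:1]([OH:5])=[O:6])cc1`?

As drawn, from left to right, this step is an epoxidation of an alkene by a peracid (the Prilezhaev reaction).

On the product side C8-O9, C4-O9 and H9-O5 are new bonds. O9-H9 and O9-O6 break. As drawn, C8-C4 drops to a single bond, C1-O5 drops to a single bond, and O6-C1 rises to a double bond.

What are the two molecules on the left? `[CH2:8]=[CH:4]CC#N` is an alkene whose double bond joins C4 and C8. `[O:5]=[C:1]([O:6][OH:9])c1ccc(Cl)cc1` is a peracid with a chlorine on its benzene ring. In its peroxy acid group C1 is the carbonyl carbon, O5 the carbonyl oxygen, O6 the peroxide oxygen bonded to C1, and O9 the terminal oxygen, which holds H9.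

What stands on the right? `N#CC[C@H]1CO1` is an epoxide, a three-membered ring of two carbons and one oxygen. `O=C(O)c1ccc(Cl)cc1` is the carboxylic acid of the same chlorinated benzene ring.

What sits at the reacting atoms? The alkene's one substituent, a cyanomethyl group, stands on C4, and C8 is an unsubstituted methylene end. In the epoxide C4 is drawn as a stereocentre with one defined configuration. C1 stands directly on the benzene ring, para to the chlorine.

The class is one in which two molecules become two others; a reaction energy here is the product side's energy less the reactant side's, taken between the separate, relaxed molecules of the two sides; the geometries, the harmonic frequencies and the energies all come from one level, B3LYP-D3(BJ)/def2-SVP in the gas phase. In electronic energy the reaction energy is -48.4 kcal/mol, with zero-point energy -46.7 kcal/mol: this step's correction comes to +1.7 kcal/mol. The correction is a change in zero-point energy, the energy that every vibration keeps even at absolute zero: the product side's less the reactant side's. Leaving the class aside and counting all 2,071 computed steps in which two molecules become two others, none larger than 23 non-hydrogen atoms, the correction has a median of +1.2 kcal/mol, and four in five lie between -0.2 kcal/mol and +1.8 kcal/mol; so a step of no known class is estimated by its electronic reaction energy plus 1.2 kcal/mol, with 1.4 kcal/mol as the margin. A step run backwards has the opposite correction, though, so that estimate holds only for steps like those counted. Counting this class alone, 503 steps give a median correction of +1.4 kcal/mol, four in five between +1.0 kcal/mol and +1.7 kcal/mol; the step told here stands at the upper end of that range. On a further step of the class the estimate of the reaction energy with zero-point energy is its electronic reaction energy plus 1.4 kcal/mol, give or take 0.4 kcal/mol, as far as that range reaches from the median; the margins told here describe the correction's spread, not the reaction energy's accuracy. On this step, by the count of molecules alone, -48.4 kcal/mol plus 1.2 kcal/mol gives -47.2 kcal/mol, 0.5 kcal/mol from the computed -46.7 kcal/mol: inside the count's margin of 1.4 kcal/mol. Worked with the class's median, -48.4 kcal/mol plus 1.4 kcal/mol comes to -47.0 kcal/mol, 0.3 kcal/mol from the computed -46.7 kcal/mol, inside the class's margin of 0.4 kcal/mol; on this step the class's rule is the closer of the two.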